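I start with the drawing. The reactant is `C=[C:6]([C:3]#[N:9])[C:5](C)=O`. C6 is an alkene carbon with a terminal methylene on one side. It also carries the cyano group, C3 and N9, and the acetyl group, whose carbonyl carbon is C5. C5 bears a methyl group and the carbonyl oxygen.

Now the product, `C=[C:6]=[C:3]=[N:9][C:5](C)=O`. The acetyl group sits on N9. The carbon chain from the methylene through C6 and C3 to N9 is drawn with double bonds throughout. I list the changes. C5-N9 forms. C5-C6 breaks. C6-C3 rises to a double bond. C3-N9 is drawn triple in the reactant and double in the product. C5 is common to the bond made and the bond lost. The reacting atoms C5, C6, C3 and N9 make a ring of four atoms at the transition state.

What would one expect from the structures alone? The forecaster reasoned that a shift through so small a ring should be difficult. It reasoned that the cyano unit would have to leave linearity for N9 to reach C5. It thought the carbonyl group could offer scant help to the migrating carbon. The forecaster expected a cumulene product that should be higher in energy than the starting enone, and it reasoned that this would push the transition state late. The forecaster pictured C5-C6 as changing before C5-N9. It expected one continuous stage, with no pause on the way.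

Now I follow the path. I fix my conventions at the outset: the level is B3LYP-D3(BJ)/def2-SVP in the gas phase and the energies are given in electronic energy, unless something else is named; a barrier is counted from the minimum at the reactant end of the path. On the bookkeeping of bonds, charges are IAO charges and bond orders are Wiberg bond orders in the IAO basis.

I go to the middle of the stretch and look at C5, caught between its two partners. There, at 50% of the stretch of the path in which the bonds change the electronic energy at B3LYP-D3(BJ)/def2-SVP in the gas phase is 77.0 kcal/mol above the minimum at the reactant end of the path, with C5-N9 at 2.10 Å (bond order 0.23), C5-C6 at 2.26 Å (0.31).

How high is the top? The summit of this path stands as a barrier of 78.0 kcal/mol in electronic energy above the minimum at the reactant end of the path at B3LYP-D3(BJ)/def2-SVP in the gas phase. A second energy on the same geometry gives a barrier of 80.2 kcal/mol in electronic energy above the minimum at the reactant end of the path at ωB97M-V/def2-TZVP//B3LYP-D3(BJ)/def2-SVP in the gas phase. On the height: the blind forecast of 55.0 kcal/mol for the barrier in electronic energy above the minimum at the reactant end of the path at B3LYP-D3(BJ)/def2-SVP in the gas phase came out 23.0 kcal/mol too low.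

Where does that top lie? The transition state lies at 53% of the stretch of the path in which the bonds change. The blind forecast that the transition state would be late does not hold: judged by how far the bond changes have come, the transition state is central.

Next I ask which of the two bonds at C5 is where. C5-C6 is half changed at 39% of the stretch of the path in which the bonds change, and C5-N9 is half changed at 63% of that stretch. As for the saddle point itself, C5-C6 is further along than C5-N9 at the transition state. Regarding the sequence, the blind forecast that C5-C6 would change before C5-N9 along the path has the numbers leaning its way: they put C5-C6 ahead, though not by enough on every measure for a firm call.

I move on past the top and watch the acetyl carbon and N9. Further on, at 74% of the stretch of the path in which the bonds change the electronic energy at B3LYP-D3(BJ)/def2-SVP in the gas phase is 59.3 kcal/mol above the minimum at the reactant end of the path, with C5-N9 at 1.62 Å (bond order 0.75), C5-C6 at 2.59 Å (0.07).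

One question is left: does the path pause anywhere? The blind forecast that the path would run in one stage holds: along the path the bonds change in one stage.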